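`C[C:3]1=[C:1](F)[CH2:8][S:7](=O)(=O)[CH2:6]1>>C[C:3]([C:1](F)=[CH2:8])=[CH2:6].O=[S:7]=O`

`CC(C)(C)O[C:1]1=[C:3](C)[CH2:6][S:7](=O)(=O)[CH2:8]1>>CC(C)(C)O[C:1]([C:3](C)=[CH2:6])=[CH2:8].O=[S:7]=O`

Read from left to right, both reactions drawn here are of one class: each is a cheletropic loss of sulfur dioxide from a 3-sulfolene to a diene.

A single group differs between the two structures: C1 bears a fluorine atom in the fluoro member and a tert-butoxy group, bound through its oxygen atom, in the tert-butoxy member. Each reactant is a five-membered ring of four carbon atoms and one sulfur atom. Going round the ring, S7 is bonded to C8, C8 to C1, C1 to C3, C3 to C6, and C6 back to S7. S7 carries two oxygen atoms, C1-C3 is the ring's double bond, C3 bears a methyl group, and C6 and C8 are methylene carbons. In both members, C8-S7 and C6-S7 break, and no new bond joins two atoms that were apart in the reactant. C8-C1 rises to a double bond, C3-C6 rises to a double bond, and C1-C3 drops to a single bond. The changed group therefore sits on C1, an atom of two bonds that change order, and next to C8, which loses its bond to S7. The products are sulfur dioxide, made up of S7 and its two oxygen atoms, and an open-chain diene with C6 and C8 as its terminal carbons, the methyl group on C3 and the changed group on C1.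

For either member a barrier is the height above the reactant at its lowest located minimum; at 1.0 kcal/mol or less a gap counts as too close to call; both kinds of energy are asked on one set of geometries, optimised at B3LYP-D3(BJ)/def2-SVP, with the harmonic frequencies from there; every barrier below is computed at B3LYP-D3(BJ)/def2-SVP in the gas phase; a free energy here means 298.15 K and an ideal gas at 1 atm for every molecule.

In electronic energy the calculation gives 20.0 kcal/mol for the fluoro member and 20.2 kcal/mol for the tert-butoxy member; with 0.2 kcal/mol between the two, the barriers are too close to call.

In free energy one finds a barrier of 16.3 kcal/mol for the fluoro member and of 17.7 kcal/mol for the tert-butoxy member: the two lie 1.4 kcal/mol apart, and the fluoro member has the lower barrier.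

Between electronic energy and free energy the two barriers move by -3.7 kcal/mol (the fluoro member) and -2.5 kcal/mol (the tert-butoxy member); the gap, the tert-butoxy member's barrier less the fluoro member's, goes from +0.2 kcal/mol to +1.4 kcal/mol: a move of 1.2 kcal/mol.

Across 397 counted pairs of 293 reactions in this class, the sizes of the moves have these medians: 2.5 kcal/mol for a barrier, 0.4 kcal/mol for a gap; for eight of ten gaps the move is 1.2 kcal/mol or less; of the 225 pairs whose gap is called in electronic energy, the order is kept in free energy by 179, turned round by none and too close to call for 46; this pair is one of those counted.

Should a further pair of this class come up, what the gap is in electronic energy serves as the estimate in free energy, and 1.2 kcal/mol is what eight of ten keep within; a barrier by itself moves by 2.5 kcal/mol in the median, at least twice as far as a gap (0.4 kcal/mol); these numbers leave aside how near the harmonic treatment comes to the truth.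

This pair's own move of the gap, 1.2 kcal/mol, lies within the 1.2 kcal/mol of eight in ten; the order of the two is too close to call in electronic energy and called in free energy, with the fluoro member the lower.

How often such an estimate holds was counted on some computed cases of the class; for further cases it may hold less often.

Outside that comparison, on the same geometries, the more reliable ωB97M-V/def2-TZVP gives electronic barriers of 33.9 kcal/mol for the fluoro member and 33.5 kcal/mol for the tert-butoxy member.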